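Look at this reaction with me: `c1(ccc(C2CC2)cc1)C(=O)Nc1c(C)c(-c2ncnc3c2c(CC(=O)N(C(=O)[CH:3]=[CH2:2])C)c[nH]3)cc(F)c1.F[C:9](F)F>>N(C)(C(=O)Cc1c[nH]c2c1c(ncn2)-c1cc(cc(NC(=O)c2ccc(cc2)C2CC2)c1C)F)C([CH:3][CH2:2][C:9](F)(F)F)=O`. What sits on the reacting atoms? C2 is a methylene end, carrying two hydrogens and nothing else. Its neighbour C3 carries one hydrogen and a carbonyl group. That carbonyl carbon is bonded to a nitrogen, and the nitrogen bears a methyl group and a second carbonyl group. C9, in the trifluoromethyl radical, carries three fluorines and the unpaired electron. The change drawn is an attack of a carbon radical at the unsubstituted end of an alkene that bears a carbonyl group.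

Which bonds change, then? One new bond forms, C2-C9. No bond breaks. C2-C3 is double in the substrate and becomes a single bond in the product, where C3 carries the unpaired electron. So you have two carbon-carbon bonds to watch. How far apart are C2 and C9 at the saddle? Has C2-C3 changed much there? How high is the barrier, and where does the step finish?

Begin with the alkene. The substrate has C2-C3 at 1.33 Å at the reactant end of the path. Now the two bonds in the transition structure: the calculation finds C2-C9 at 2.51 Å at the saddle point, alongside C2-C3 at 1.34 Å at the transition state. Compare these with a C2-C9 length of 1.51 Å at the end of the path and C2-C3 at 1.48 Å at the path's end.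

What about the energy? Here is the convention for it: the scale is gas-phase electronic energy, from the two partners' complex. Coordinates and energies rest on a neural network potential named OrbMol v2. How high is the climb? This step has a barrier of 1.8 kcal/mol. And where does it finish? For the whole step you have a reaction energy that comes to -42.4 kcal/mol between the path's two minima. Only one starting conformer and arrangement of the partners was followed. The potential approximates ωB97M-V in def2-TZVPD.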